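What does each reacting atom carry in this reaction of a nitrile ylide with an alkyne, and which bonds change?

Begin with the groups on the reacting atoms, in the reaction as drawn: `c1ccc([C:9]#[N+:6][CH2-:2])cc1.c1cc([C:1]#[CH:7])ccn1>>c1ccc([C:9]2=[N:6][CH2:2][C:1](c3ccncc3)=[CH:7]2)cc1`. The step drawn here, read from left to right, is a 1,3-dipolar cycloaddition of a nitrile ylide to an alkyne.

The nitrile ylide is `[CH2-:2][N+:6]#[C:9]c1ccccc1`, a chain of three atoms: C9, N6 and C2. C9 carries a phenyl group and is joined to N6 by a triple bond. N6 bears the formal positive charge and has no hydrogen on it. C2 is a methylene end with two hydrogens, a single bond to N6 and the formal negative charge. The two charges stand on neighbouring atoms, and the molecule as a whole is neutral.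

The alkyne is `[CH:7]#[C:1]c1ccncc1`, and its two carbons are C1 and C7. C1 carries a pyridine ring, attached through the ring carbon opposite the ring nitrogen. C7 carries a hydrogen.

The two ends of the chain, C9 and C2, are the atoms that meet the two alkyne carbons. C9-C7 forms, joining the phenyl-bearing carbon to the hydrogen-bearing alkyne carbon. C2-C1 forms, joining the methylene end to the pyridine-bearing alkyne carbon. C7-C1, the triple bond of the alkyne, is a double bond on the product side, and so is C9-N6, the triple bond of the nitrile ylide.

The product is `[CH:7]1=[C:1](c2ccncc2)[CH2:2][N:6]=[C:9]1c1ccccc1`, with a new five-membered ring that holds one nitrogen, a carbon-nitrogen double bond and a carbon-carbon double bond. Its atoms are free of formal charge. In that ring, C9 bears the phenyl group, C1 the pyridine ring, C7 its hydrogen and C2 its two hydrogens.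

On geometries from B3LYP-D3(BJ)/def2-SVP throughout: electronic energies in the gas phase, with barriers from the separated molecules. Between B3LYP-D3(BJ)/def2-SVP and ωB97M-V/def2-TZVP this step's barrier moves by +4.0 kcal/mol: from 2.4 kcal/mol to 6.4 kcal/mol. Eight of ten of the 50 steps of its class computed alike show a move between +2.4 kcal/mol and +4.6 kcal/mol, with a median of +2.9 kcal/mol: this step lies inside that span. For a next step of this class computed alike: add the class's median to the barrier at B3LYP-D3(BJ)/def2-SVP and allow for 1.7 kcal/mol: in eight of ten or more of these steps the sum lay that near the barrier at ωB97M-V/def2-TZVP. For this step too the sum came within the allowance: 5.3 kcal/mol, 1.1 kcal/mol from its barrier at ωB97M-V/def2-TZVP; taken as it is, the barrier at B3LYP-D3(BJ)/def2-SVP misses that at ωB97M-V/def2-TZVP by 4.0 kcal/mol; this step is one of the 50 steps counted.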